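I start at the isopropyl end of the drawing. `CC(C)Sc1[c:5]([C:1]#N)[c:6](-[c:8]2[c:10]([OH:2])ccc[cH:12]2)[c:3]([C:4](O)=[O:7])[s:9]1` Two methyl groups meet at one carbon, and that carbon holds a sulfur. That sulfur leads onto a thiophene ring. I step along the ring from the carbon it holds to C5, then to C6. S9 closes the ring on the far side, at C3. At C6 I leave the ring. A single bond, C6-C8, runs out to a benzene ring. That bond is my moving part. Start and end are drawn alike, and no bond forms or breaks.

The step is a biaryl-type turn through the plane.

I need a source for every value that follows.

Structures and energies are those of a neural network potential named OrbMol v2.

Around C6-C8, C10 bears a hydroxy group, C12 bears a hydrogen, C3 bears an acyl carbon and C5 bears a cyano group. The labels help me here. C4 belongs to a carboxylic acid, and O7 is its carbonyl oxygen. C1 is the first atom of the cyano group. O2 is the oxygen on C10. H12 is the hydrogen on C12. These four neighbours have to get past each other as the rings turn.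

The drawing leaves things open. How far round do the rings stand at each point? Which edge passes which at the top? Does the axis bond stretch on the way? Which atoms come nearest on each edge? Does anything else move along with the rings? How tall is the climb, and do the two ends sit level?

I take the shape first. At the outset the twist of one ring against the other is about 60°, at the top 3°, at the finish about 65°. The torsion C3-C6-C8-C10 measures 176° at the top. At the top C3 faces C12 and C5 faces C10. C6-C8 moves from 1.48 Å at the outset to 1.50 Å at the top and to 1.48 Å at the finish. On the edge where C3 faces C12, the closest contact at the top is C4···H12 at 2.22 Å. On the edge where C5 faces C10, the closest contact at the top is C1···O2 at 2.46 Å. A turn about C3-C4 comes with the motion.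

The potential approximates ωB97M-V/def2-TZVPD.

Now I turn to the energies.

The measure is gas-phase electronic energy, from the starting minimum.

I read off a 19.8 kcal/mol barrier.

The path began from one starting conformer.

I compare the two ends. End minus start comes to 0.5 kcal/mol, and the two count as level. One limit remains.

Only this passage was computed, not the one that brings C3 past C10.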